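Good morning, everyone, and here is the step we will reason through today: `C1CC1[N+:1](=[CH2:4])[O-:6].FC(F)[C:7]#[CH:3]>>FC(F)[C:7]1=[CH:3][O:6][N:1](C2CC2)[CH2:4]1`.

The forecaster thought of the difluoromethyl group on C7 before anything else, and it reasoned that this group should pull down the frontier orbitals of the alkyne. The step drawn here, read from left to right, is a 1,3-dipolar cycloaddition of a nitrone to an alkyne. Partner A is `[CH2:4]=[N+:1]([O-:6])C1CC1`, which bears N1, C4 and O6, and partner B is `[CH:3]#[C:7]C(F)F`, which bears C3 and C7.

Read the drawing with me. C4 is the carbon end of the nitrone and O6 is its oxygen end, while N1 between them bears the cyclopropyl group. C3 carries the hydrogen of the alkyne, and C7 carries the difluoromethyl group. C4-C7 forms and O6-C3 forms, so a ring of five atoms closes: C7, C3, O6, N1 and C4. C4-N1 drops to a single bond, and C7-C3, triple on the left, is drawn double on the right.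

What would you say about the saddle point from this alone? The forecaster reasoned that C4 should attack C7, the carbon bearing that group. It expected C4-C7 to be the shorter of the two forming distances at the saddle point, and it expected O6-C3 to be the longer. The forecaster argued that new sigma bonds would replace pi bonds of both partners, and it concluded that the step should release a great deal of free energy. The forecaster concluded that the transition state should be early, with both forming bonds still long.

And the height of the climb? The forecaster reasoned that the linear alkyne would have to bend on the way to the saddle point and that this would cost energy. It also expected the cyclopropyl group on N1 to add a small cost as C4 came in. It guessed a figure for the climb above the complex of the two partners from these costs.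

Now open the calculation and start with the carbon-carbon contact at the saddle point. The optimised structure has C4-C7 measuring 2.20 Å at the transition state. The forecast of 2.20 Å for C4-C7 turned out exactly right, which counts as a hit. And the contact between oxygen and carbon? Here the structure shows O6-C3 measuring 2.08 Å. The forecast of 2.40 Å for O6-C3 turned out 0.32 Å too long. The guess that C4-C7 would be shorter than O6-C3 at the saddle point did not hold. Where do these new bonds end up? The product carries C4-C7 measuring 1.51 Å at the product end of the path and O6-C3 measuring 1.35 Å.

Next you need a yardstick: the charges are IAO charges and the bond orders are of Wiberg's kind, in the IAO basis, at B3LYP-D3(BJ)/def2-SVP. How far have the bonds come at the saddle point? The forming pair shows a C4-C7 bond order of 0.33 at the transition state and an O6-C3 bond order of 0.34. Among the old bonds you find a C4-N1 bond order of 1.41, a C7-C3 bond order of 2.48 and an N1-O6 bond order of 1.23. C4-C7 stands at 32% of its change in bond order, and O6-C3 stands at 30% of its change in bond order. On average the two forming bonds stand at 31% of their change in bond order. At the transition state, C4-C7 and O6-C3 are about equally far along. The blind forecast that the transition state would be early holds: the saddle point is early. And the overall course? The path runs in one stage.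

Does charge move between the partners? Partner A has given up 0.09 e of charge at the transition state, and partner B has taken up 0.09 e of charge at the transition state. Which frontier pairing stands closer in energy? The gap from the HOMO of partner B to the LUMO of partner A at B3LYP-D3(BJ)/def2-SVP, 7.7 eV, is larger than the gap from the HOMO of partner A to the LUMO of partner B at B3LYP-D3(BJ)/def2-SVP, 6.0 eV.

Now for energy, and you need the ground rules: unless something else is named, an energy here is a free energy (harmonic, 1 atm) at ωB97M-V/def2-TZVP on geometries from B3LYP-D3(BJ)/def2-SVP in the gas phase and a barrier is counted from the complex of the two partners. Where does the step end? The calculation gives a -40.6 kcal/mol reaction energy between the minima at the two ends of the path, in free energy (harmonic, 1 atm) at ωB97M-V/def2-TZVP//B3LYP-D3(BJ)/def2-SVP in the gas phase. How does the cost divide between the partners? The 10.9 kcal/mol of electronic energy to distort partner A, the 10.6 kcal/mol of electronic energy to distort partner B and the electronic interaction energy of -16.4 kcal/mol between them add up to the barrier of 5.1 kcal/mol in electronic energy above the separated molecules at B3LYP-D3(BJ)/def2-SVP in the gas phase. Now the number this lecture has been heading for: the calculation finds a barrier that comes to 18.1 kcal/mol above the complex of the two partners, in free energy (harmonic, 1 atm) at ωB97M-V/def2-TZVP//B3LYP-D3(BJ)/def2-SVP in the gas phase. The blind forecast of 24.0 kcal/mol for the barrier in free energy (harmonic, 1 atm) above the complex of the two partners at ωB97M-V/def2-TZVP//B3LYP-D3(BJ)/def2-SVP in the gas phase turned out 5.9 kcal/mol too high.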